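Start with the groups around the reacting atoms in the step as drawn, `CCC[S@:4]([CH2:5][C:1](C)=[CH2:3])=[N:2]C(C)=O>>CCC[S:4][N:2](C(C)=O)[CH2:3][C:1](C)=[CH2:5]`. As drawn, from left to right, this step is a [2,3] rearrangement of an allyl sulfilimine to an N-allyl sulfenamide. On the left, sulfur S4 carries a propyl group, a methylene carbon C5 and a doubly bonded nitrogen N2. N2 bears an acetyl group as its one other partner. C5 is joined to C1, which carries a methyl group and a double bond to the terminal methylene carbon C3. The sulfur is drawn with a defined handedness, and the drawing shows no formal charges. On the right, N2 has three neighbours, all on single bonds: S4, C3 and the acetyl carbon. S4 has two neighbours, N2 and the propyl group, and carries no stereo mark. One new bond appears on the product side: C3-N2 forms. One bond is gone: C5-S4 breaks. In the three-carbon unit, C1-C5 rises to a double bond and C3-C1 drops to a single bond. The sulfur-nitrogen link is drawn double on the left and single on the right. Reaction energies are differences between the reactant and the product, each at its lowest located minimum; the energies are electronic, in the gas phase; one set of geometries, optimised at B3LYP-D3(BJ)/def2-SVP, serves both levels. The reaction energy of this step is -21.7 kcal/mol at M06-2X/def2-TZVP, -20.0 kcal/mol at ωB97M-V/def2-TZVP; that is a shift of +1.7 kcal/mol. Among the 70 steps counted for this class, the same change of level shifts the reaction energy by +1.2 kcal/mol in the median, by +0.4 kcal/mol to +1.8 kcal/mol in eight of ten; among those counted, this step lies inside that span. Given a further step of the class, the class's rule gives that step's reaction energy at ωB97M-V/def2-TZVP as the one at M06-2X/def2-TZVP plus 1.2 kcal/mol; 0.8 kcal/mol is the margin, as far as that span reaches from the median; the margin is on the shift between the two levels alone, not on how accurate either level is; 0.8 kcal/mol of margin on a median of 1.2 kcal/mol is more than half: what carries to a further step is the direction of the shift more than its size. For this step the rule yields -21.7 kcal/mol plus 1.2 kcal/mol, that is -20.5 kcal/mol; the calculation at ωB97M-V/def2-TZVP has -20.0 kcal/mol; the two values lie 0.5 kcal/mol apart, inside the margin; without the median shift the two values lie 1.7 kcal/mol apart.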